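Start with the drawing, `C[C@@H:9]1[CH:1]=[C:8](c2ccco2)[CH2:6][C:4]1=[O:3]`. The ring has five atoms: C4, C9, C1, C8 and C6. C4 is the carbonyl carbon, double-bonded to O3, with C9 on one side and C6 on the other. C9 carries the methyl group and one hydrogen and is a stereocentre. C6 is a plain methylene. C1 has one hydrogen and is double-bonded to C8, and C8 carries the furan ring, attached through the carbon next to the furan oxygen.

Both paths start from this one structure and share one list of bond changes. C9-C4 breaks and C6-C4 breaks, and C4 leaves with O3 as carbon monoxide. C9-C1 rises to a double bond, C8-C6 rises to a double bond, C4-O3 rises to a triple bond, and C1-C8 drops to a single bond. What remains is a diene with the furan ring on C8. The fork lies in the geometry of the new double bond at C9-C1: one path gives the E-alkene, `C=C(/C=C/C)c1ccco1`, and the other gives the Z-alkene, `C=C(/C=C\C)c1ccco1`.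

The forecaster reasoned that the hydrogens on C6 would bring no preference of their own. The forecaster pictured the methyl group on C9 swinging outward on the way to the E-alkene. On the way to the Z-alkene that methyl group would swing inward, toward a hydrogen on C6. The forecaster argued that this inward motion would carry a penalty in the transition state itself. The furan ring on C8 should not tell the two paths apart much. The forecaster expected that the E-alkene path would have the lower barrier, and it guessed a figure for the gap between the two.

What follows is electronic energy at ωB97M-V/def2-TZVP on geometries from B3LYP-D3(BJ)/def2-SVP in the gas phase wherever nothing else is named, with each barrier counted from the reactant at its lowest located minimum. The blind forecast that the E-alkene path would have the lower barrier holds: the barrier in electronic energy above the reactant at its lowest located minimum at ωB97M-V/def2-TZVP//B3LYP-D3(BJ)/def2-SVP in the gas phase on the E-alkene path, 55.2 kcal/mol, is lower than that on the Z-alkene path, 60.5 kcal/mol. On the size of the separation, the blind forecast of 2.5 kcal/mol for the gap by which the E-alkene path would lie below the other, both barriers taken in electronic energy above the reactant at its lowest located minimum at ωB97M-V/def2-TZVP//B3LYP-D3(BJ)/def2-SVP in the gas phase, came out 2.8 kcal/mol too small.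

The E-alkene path is favoured over the Z-alkene path, of the paths computed, and the barrier in electronic energy above the reactant at its lowest located minimum at ωB97M-V/def2-TZVP//B3LYP-D3(BJ)/def2-SVP in the gas phase of the Z-alkene path lies 5.3 kcal/mol above that of the E-alkene path.

Next question: what do the two saddle points look like? By bond order is meant the Wiberg bond order in the IAO basis, by charge the IAO charge, at B3LYP-D3(BJ)/def2-SVP. Both breaking bonds run to C4, the atom that leaves, and their far ends are C9 and C6. Worth comparing are how far each of these bonds has come and what the charges on C9, C6 and C4 look like. The two paths are about the same in the share of its change in bond order that C9-C4 has made, the charge on C9, the charge on C6 and the charge on C4, all at the transition state. The bond to look at is C6-C4. The share of its change in bond order that C6-C4 has made at the E-alkene transition state, 50%, is smaller than that at the Z-alkene transition state, 59%. Reading the two breaking bonds against each other on one path, C9-C4 and C6-C4 are about equally far along at the Z-alkene transition state.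

Now the product side. Both paths end in carbon monoxide and a diene with the furan ring on C8, and the two dienes part only at the C9-C1 double bond. Across the whole reaction, the reaction energy in electronic energy between the separate, relaxed molecules of the two sides at ωB97M-V/def2-TZVP//B3LYP-D3(BJ)/def2-SVP in the gas phase on the E-alkene path, 26.7 kcal/mol, and that on the Z-alkene path, 27.4 kcal/mol, are about the same.

One more pair of barriers for these notes: the barrier in electronic energy above the reactant at its lowest located minimum at B3LYP-D3(BJ)/def2-SVP in the gas phase on the E-alkene path, 52.3 kcal/mol, is lower than that on the Z-alkene path, 57.4 kcal/mol.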